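Problem. A branched enal, `C=C(C=O)CC`, meets hydroxylamine, `NO`, and a single product, `C=C(ON)C(O)CC`, is drawn for the step `C=[C:8]([CH:4]=[O:7])[CH2:1]C.N[OH:6]>>C=[C:8]([O:6]N)[CH:4]([OH:7])[CH2:1]C`. How high is the barrier, and what is the reaction energy? For the convention of the answer, the level is B3LYP-D3/TZVP in the gas phase and the energies are given in electronic energy, unless something else is named; a barrier is counted from the separate reactants, each as the data set optimised it on its own. The RGD1 data set gives the energies, at B3LYP-D3/TZVP; ours, on the set's geometries, are the bond orders and charges, at B3LYP-D3(BJ)/def2-SVP; the set assigned the saddle point to this reaction with a trained classifier, and it reports no path followed from it at a DFT level.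

Solution. The bonds come out of the drawn structures. In the reactant the ethyl group hangs on the alkene carbon C8 through its methylene carbon C1, and C8 also carries the aldehyde carbon C4. In the product the ethyl group sits on C4 and the aminooxy group sits on C8. That means C1-C8 breaks and C4-C1 forms, a shift of an alkyl group to the neighbouring carbon. The place left on C8 is taken by the oxygen of hydroxylamine, where C8-O6 forms. The hydrogen of that oxygen changes owner: O6-H6 breaks and O7-H6 forms. The aldehyde becomes an alcohol, and C4-O7 drops to a single bond. The reacting atoms C1, C4, O7, H6, O6 and C8 make a ring of six at the transition state.

What would one say about the barrier from the structures alone? The forecaster reasoned that the shift of a saturated carbon should be the hardest part of the step. It reasoned that no charged centre stands ready to help the migration, so the reshuffling of electrons should be forced. The forecaster thought that the oxygen of hydroxylamine would be a weak partner for the alkene carbon, and that a step close to thermoneutral would give the barrier little relief. For the geometry, the forecaster pictured the migrating carbon bridging its old and new partners, with C1-C8 expected to be stretched past a normal single bond but within reach. The forecaster judged the hydrogen transfer between the two oxygens to be the easy part, and it expected the hydrogen to sit between them with O6-H6 moderately stretched.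

Now the energies. The calculation gives a barrier in electronic energy at B3LYP-D3/TZVP in the gas phase (above the separate reactants, each as the data set optimised it on its own) that comes to 77.2 kcal/mol. On this height: the blind forecast of 57.0 kcal/mol for the barrier in electronic energy at B3LYP-D3/TZVP in the gas phase (above the separate reactants, each as the data set optimised it on its own) lies 20.2 kcal/mol under the calculated value. Between the two sides the calculation gives a -4.0 kcal/mol reaction energy in electronic energy at B3LYP-D3/TZVP in the gas phase (between the molecules of the two sides, each as the data set optimised it on its own). For the way back it gives an 81.2 kcal/mol reverse barrier in electronic energy at B3LYP-D3/TZVP in the gas phase (above the product as the data set optimised it on its own).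

Next, the shape of the saddle point. The calculated distances are 1.75 Å for C4-C1 and 2.46 Å for C8-O6 and 1.70 Å for O7-H6 and 2.19 Å for C1-C8 and 1.00 Å for O6-H6 at the transition state. On the bond that lets the ethyl group go: the forecast of 2.05 Å for C1-C8 is 0.14 Å shorter than the calculated value and counts as a hit. On the bond that holds the hydrogen: the forecast of 1.20 Å for O6-H6 is 0.20 Å longer than the calculated value.

How far has each bond changed in this one picture? A word on terms: by bond order is meant the Wiberg bond order in the IAO basis, by charge the IAO charge, at B3LYP-D3(BJ)/def2-SVP on the data set's geometries. For the alkyl shift, C1-C8 has made 74% of its change in bond order at the transition state, and C4-C1 has made 63% of its change in bond order. For the hydroxylamine part, C8-O6 has made 12% of its change in bond order, and O6-H6 has made 16% of its change in bond order. The new bond to the carbonyl oxygen belongs with these: O7-H6 has made 16% of its change in bond order. Setting the two groups of bonds side by side, C1-C8 is further along than C8-O6 at the transition state, and at the transition state, C4-C1 is further along than O6-H6. The carbonyl itself shows C4-O7 with a bond order of 1.27 at the transition state. The calculated charges put -0.65 e on O7 and 0.34 e on H6. Over the whole ring, on average the several forming and breaking bonds stand at 36% of their change in bond order, and the calculation gives a synchronicity of 0.55 at the transition state.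

The answer: a barrier of 77.2 kcal/mol in electronic energy at B3LYP-D3/TZVP in the gas phase (above the separate reactants, each as the data set optimised it on its own); a reaction energy of -4.0 kcal/mol in electronic energy at B3LYP-D3/TZVP in the gas phase (between the molecules of the two sides, each as the data set optimised it on its own).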